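`C1CCC([C@H:7]2[N:2]=[CH:6][CH2:8]2)C1`

How far has the C8-C7 bond stretched by the time this step reaches its transition state? The step as drawn is `C1CCC([C@H:7]2[N:2]=[CH:6][CH2:8]2)C1>>C1CCC(/[CH:7]=[N:2]\[CH:6]=[CH2:8])C1`.

As drawn, from left to right, this step is a four-electron ring opening of a 1-azetine.

The reactant, `[CH:6]1=[N:2][C@H:7](C2CCCC2)[CH2:8]1`, holds a four-membered ring. Reading round that ring, C7 carries the cyclopentyl group and a hydrogen, N2 is doubly bonded to C6, and C8 is a methylene joined to both C6 and C7. The product, `[CH2:8]=[CH:6]/[N:2]=[CH:7]\C1CCCC1`, is an open chain that runs from the cyclopentyl group through C7, N2 and C6 to the terminal carbon C8. Four bonds are therefore involved. C8-C7 breaks. C8-C6 rises to a double bond, N2-C7 rises to a double bond, and C6-N2 drops to a single bond. The stereocentre at C7 in the reactant is gone in the product, where that carbon is doubly bonded to nitrogen and still carries the cyclopentyl group.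

The drawing alone leaves several matters open. Does the break at C8-C7 come with the changes at the other three bonds, or do those wait for it? How much of each change has happened at the transition state, and where on the path does that point lie?

The calculation has C8-C7 measuring 1.56 Å at the reactant end of the path and C8-C7 measuring 2.15 Å at the transition state. Bond orders are Wiberg bond orders in the IAO basis and charges are IAO charges, at B3LYP-D3(BJ)/def2-SVP. The optimised saddle point carries a C8-C7 bond order of 0.55 at the transition state, and C8-C7 has covered 46% of the way to its product bond order. The three remaining bonds of the list stand at a C8-C6 bond order of 1.35, an N2-C7 bond order of 1.33 and a C6-N2 bond order of 1.59. As for the position on the path, the saddle point is central, and along the path the bonds change in one stage.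

Does charge gather on either carbon of the breaking bond? The methylene carbon is C8 with a charge of -0.30 e at the reactant end of the path, beside C8 with a charge of -0.37 e at the transition state. The carbon that bears the cyclopentyl group is C7 with a charge of 0.03 e at the reactant end of the path, beside C7 with a charge of 0.07 e at the transition state.

How high does this transition state lie, and how much does the answer depend on the functional? Unless something else is named, an energy here is an enthalpy at ωB97M-V/def2-TZVP on geometries from B3LYP-D3(BJ)/def2-SVP in the gas phase, and a barrier is counted from the reactant at its lowest located minimum. In the calculation, keeping the structures of the saddle point and of the minima on both sides as B3LYP-D3(BJ)/def2-SVP gave them, the barrier in enthalpy above the reactant at its lowest located minimum in the gas phase is 34.8 kcal/mol at B3LYP-D3(BJ)/def2-SVP, 33.1 kcal/mol at B3LYP-D3(BJ)/def2-TZVP, 38.0 kcal/mol at M06-2X/6-311+G(d,p), 39.2 kcal/mol at ωB97X-D/6-311+G(d,p) and 37.9 kcal/mol at ωB97M-V/def2-TZVP.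

What does a continuum medium change? Going from the gas phase to the SMD (solvation model based on density) continuum model of acetonitrile at B3LYP-D3(BJ)/def2-SVP, in electronic energy, moves the barrier, counted from the reactant at its lowest located minimum, by 1.0 kcal/mol, which counts as about the same.

Where does the step end? For the step as a whole the calculation has a -2.7 kcal/mol reaction energy in enthalpy between the separate, relaxed molecules of the two sides at ωB97M-V/def2-TZVP//B3LYP-D3(BJ)/def2-SVP in the gas phase.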